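I begin with the left side of the drawing: `C[Si](C)(C)O[C:5]1=[CH:6][C:9](=O)[C@H:4]1Cl`. The reactant has a four-membered ring. C4 carries the chlorine and one hydrogen. C5, its neighbour, carries the trimethylsilyloxy group through the oxygen. C6 carries one hydrogen and is doubly bonded to C5. C9 is the carbonyl carbon, bonded to both C6 and C4. So the chlorine and the silyloxy group stand on adjacent ring atoms, and the chlorine-bearing carbon is also bonded directly to the carbonyl carbon. C4 is drawn as a stereocentre.

Now the right side: `C[Si](C)(C)O/[C:5]([CH:6]=[C:9]=O)=[CH:4]\Cl`. The ring is gone. The same four carbons now form an open chain, running C4, C5, C6, C9. The chlorine stays on C4. The silyloxy oxygen stays on C5. The oxygen on C9 stays too, and C9 now ends the chain. The stereocentre at C4 is gone as well.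

As drawn, from left to right, this step is an electrocyclic ring opening of a cyclobutenone to a vinylketene.

I list the bonds one at a time. C9-C4 breaks. C9-C6 rises to a double bond. C5-C4 rises to a double bond. C6-C5 drops to a single bond. That much the drawing gives me. Energies are a matter for the calculation, so I fix the terms now. Unless the sentence names something else, read every energy as electronic energy at B3LYP-D3(BJ)/def2-SVP in the gas phase and every barrier as measured from the minimum at the reactant end of the path. By bond order is meant the Wiberg bond order in the IAO basis.

The bond to watch is C9-C4, and I take it along the path from the reactant end. 23% into the stretch of the path in which the bonds change, the electronic energy at B3LYP-D3(BJ)/def2-SVP in the gas phase stands at 10.7 kcal/mol above the minimum at the reactant end of the path; C9-C4 is 1.69 Å long (bond order 0.80).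

Where does the transition state lie? The transition state comes at 69% of the stretch of the path in which the bonds change.

How high does the path go? The calculation gives a barrier that comes to 22.2 kcal/mol in electronic energy above the minimum at the reactant end of the path at B3LYP-D3(BJ)/def2-SVP in the gas phase. Beside it stands a barrier that comes to 25.3 kcal/mol in electronic energy above the minimum at the reactant end of the path at ωB97M-V/def2-TZVP//B3LYP-D3(BJ)/def2-SVP in the gas phase.

How far has the breaking bond C9-C4 got at the transition state? At the transition state the breaking bond stands at 62% of its change in bond order; under 40% counts as early and over 60% as late, so it is late; the per cent of the stretch measures something else, the place on the way.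

I stay with C9-C4 and move on along the path. 74% into the stretch of the path in which the bonds change, the electronic energy at B3LYP-D3(BJ)/def2-SVP in the gas phase stands at 21.8 kcal/mol above the minimum at the reactant end of the path; C9-C4 is 2.23 Å long (bond order 0.28). The path goes on beyond the point at 74% of that stretch: the energy there is still 16.1 kcal/mol above the minimum at the product end of the path. The calculation finds a 5.7 kcal/mol reaction energy in electronic energy between the minima at the two ends of the path at B3LYP-D3(BJ)/def2-SVP in the gas phase.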